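Two bonds have to break in `COc1ccccc1[N:2]1[CH2:5][C:6](C)(C)[C:8]1=O>>COc1ccccc1[N:2]=[C:8]=O.C[C:6](C)=[CH2:5]`, C6-C8 and C5-N2. C5-C6 and N2-C8 each rise to a double bond. As drawn, from left to right, this step is a [2+2] cycloreversion of a beta-lactam to an alkene and an isocyanate.

The reactant has a four-membered ring of N2, C5, C6 and C8. N2 is the ring nitrogen, with three bonds to carbon: to C5, to C8 and to an aromatic ring that carries a methoxy group ortho to N2. C5 is a methylene carbon with two hydrogens, bonded to N2 and C6. C6 is a quaternary carbon: beside its ring bonds to C5 and C8 it carries two methyl groups and no hydrogen. C8 is the carbonyl carbon, doubly bonded to an oxygen outside the ring and singly bonded to N2 and C6. The two bonds that break lie opposite each other in the ring, and each ring atom belongs to one of them. C6-C8 joins the quaternary carbon to the carbonyl carbon, and C5-N2 joins the methylene carbon to the nitrogen. One product is the isocyanate `COc1ccccc1[N:2]=[C:8]=O`, where C8 now bears two double bonds, one to N2 and one to its oxygen. The other is the alkene `[CH2:5]=[C:6](C)C`, where C5 is now a methylene end and C6 bears its two methyl groups and the double bond to C5.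

The two barriers are taken from the reactant at its lowest located minimum; one level serves throughout, B3LYP-D3(BJ)/def2-SVP in the gas phase, for geometries and harmonic frequencies too; in this class one molecule passes through the saddle point. The zero-point energy is the vibrational energy left at absolute zero; the saddle point's share less the starting point's is added to the electronic barrier. This step's barrier goes from 56.1 kcal/mol in electronic energy to 53.1 kcal/mol with zero-point energy: by -3.0 kcal/mol. Four in five corrections among 46 counted steps of this class fall between -3.5 kcal/mol and -2.5 kcal/mol; the median is -3.3 kcal/mol; the step told here lies inside that range. A margin of 0.8 kcal/mol around the electronic barrier less 3.3 kcal/mol took in at least four in five of these steps: keep it for a further step. For this step the median correction gives 52.8 kcal/mol, the computed barrier 53.1 kcal/mol: a gap of 0.3 kcal/mol, inside the margin.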